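What could the forecaster see? I start there. It saw the two drawn molecules, the bonds that change, the level and the medium. It saw no computed energy and no computed length.

Let me set out the structures for myself. One molecule is `CC(C)(C)[S-:6]`, a sulfur anion on a tert-butyl carbon. The other is `C=C[CH2:2][Br:3]`, a bromide whose methylene carbon sits next to a vinyl group. To fix the names: partner A is `CC(C)(C)[S-:6]`, which bears S6, and partner B is `C=C[CH2:2][Br:3]`, which bears C2 and Br3. The whole change is `CC(C)(C)[S-:6].C=C[CH2:2][Br:3]>>C=C[CH2:2][S:6]C(C)(C)C.[Br-:3]`. S6-C2 forms. C2-Br3 breaks. Bromide leaves with the negative charge that sulfur brought in.

Now the forecast, step by step. The forecaster pictured sulfur approaching C2 from the side opposite bromine. It reasoned that a soft, polarizable sulfur and a soft, polarizable bromide should make for an easy passage. It thought the neighbouring vinyl group would stabilise the reacting carbon at the saddle point. The forecaster judged that the tert-butyl group would do small harm, since it thought of that group as one atom removed from the carbon under attack. It reasoned that the spread-out charge at the saddle point would be solvated more weakly than the localised thiolate, so the barrier should not vanish. From the complex of the two partners it expected a barrier that is easy to cross.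

For the geometry, the forecaster argued that both partial bonds should be stretched beyond their normal lengths. It guessed the same length for the two of them. The forecaster thought the strong new bond to sulfur would release energy and might push the saddle point toward the reactants. It judged that breaking and forming would be alike in extent, so it guessed a central transition state.

That is the forecast. Now I go to the calculation, one item at a time.

Geometry comes before energy. I take the bond to sulfur. The optimised saddle point has an S6-C2 distance of 2.90 Å at the transition state. For scale, the path ends with an S6-C2 distance of 1.85 Å at the product end of the path. On this length, the blind forecast of 2.45 Å for S6-C2 at the transition state is 0.45 Å shorter than the calculated value.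

Next, the bond to bromine. The path starts with a C2-Br3 distance of 2.02 Å at the reactant end of the path. At the top I find a C2-Br3 distance of 2.30 Å at the transition state. The forecast of 2.45 Å for C2-Br3 is 0.15 Å longer than the calculated value and counts as a hit.

How straight is the line of attack? The three atoms make an angle S6-C2-Br3 of 164° at the transition state.

Now I need an energy, and a convention for it. I fix it once: unless something else is named, an energy here is an electronic energy at ωB97M-V/def2-TZVP on geometries from B3LYP-D3(BJ)/ma-def2-SVP (with p functions on hydrogen) in a conductor-like polarizable continuum model of acetonitrile, and a barrier is counted from the complex of the two partners; the geometries were optimised in that medium too. With that settled, the climb comes out as a barrier of 9.6 kcal/mol in electronic energy above the complex of the two partners at ωB97M-V/def2-TZVP//B3LYP-D3(BJ)/ma-def2-SVP (with p functions on hydrogen) in a conductor-like polarizable continuum model of acetonitrile. As to its height, the blind forecast of 11.0 kcal/mol for the barrier in electronic energy above the complex of the two partners at ωB97M-V/def2-TZVP//B3LYP-D3(BJ)/ma-def2-SVP (with p functions on hydrogen) in a conductor-like polarizable continuum model of acetonitrile lies 1.4 kcal/mol over the calculated value and counts as a hit.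

What lies on the other side? The calculation finds a reaction energy in electronic energy between the minima at the two ends of the path at ωB97M-V/def2-TZVP//B3LYP-D3(BJ)/ma-def2-SVP (with p functions on hydrogen) in a conductor-like polarizable continuum model of acetonitrile that comes to -39.0 kcal/mol.

One question is left: where on the way does the saddle point stand? I need bond orders for that. A word on them: the bond orders are of Wiberg's kind, in the IAO basis, at B3LYP-D3(BJ)/ma-def2-SVP (with p functions on hydrogen). For the bond to sulfur, S6-C2 has covered 19% of the way to its product bond order at the transition state. For the bond to bromine, C2-Br3 has covered 35% of the way to its product bond order. Over both, on average the two forming and breaking bonds stand at 27% of their change in bond order. Regarding the position, the blind forecast that the transition state would be central does not hold: this is an early transition state.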